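In `COc1cccc([C@H:8]2[CH:7]=[CH:1][CH2:9][CH:6]=[CH:11]2)c1>>COc1cccc(-[c:8]2[cH:7][cH:1][cH:9][cH:6][cH:11]2)c1.[H][H]`, H8-H9 is the bond to be made, and H8-C8 and C9-H9 are the bonds to be broken. As drawn, from left to right, this step is a loss of dihydrogen from a cyclohexa-1,4-diene to an arene.

What is the reactant? It is a six-membered carbocycle with two ring double bonds, C7-C1 and C6-C11. The two saturated ring carbons are C8 and C9. Either way round the ring, two carbons separate them: C7 and C1 on one path, C11 and C6 on the other.

What sits at the atoms that lose hydrogen? C8 bears H8 and a methoxyphenyl group, whose methoxy group stands meta to the bond to C8. C9 is a methylene carbon: it bears H9 and a second hydrogen, which carries no label and stays on C9. The ring carbons C7, C1, C6 and C11 each bear one hydrogen, and all four keep it.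

Where does the dihydrogen come from? Each saturated carbon supplies one atom: H8 comes from C8 and H9 from C9. The two hydrogens therefore start on different ring carbons and end bonded to each other as a separate molecule.

What is new in the carbon product? A benzene ring now stands in place of the diene ring. C8-C7, C8-C11, C1-C9 and C9-C6, all single bonds in the reactant, each gain double-bond character, and C7-C1 and C6-C11 become bonds of that benzene ring. C8 now bears the methoxyphenyl group and no hydrogen, and C9 bears one hydrogen.

Geometries from B3LYP-D3(BJ)/def2-SVP; on them electronic energies in the gas phase, barriers from the reactant at its lowest located minimum.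

47.1 kcal/mol at B3LYP/def2-SVP, 45.4 kcal/mol at B3LYP-D3(BJ)/def2-SVP: this step's barrier moves by -1.7 kcal/mol between the two. Over 73 steps of the class, computed alike, that change has a median of -2.3 kcal/mol; its middle eight tenths run from -2.5 kcal/mol to -1.8 kcal/mol: this step lies over the upper end of that span. In eight of ten or more of these steps the class's median, added to the barrier at B3LYP/def2-SVP, gave the barrier at B3LYP-D3(BJ)/def2-SVP to within 0.5 kcal/mol: on a next step of the class computed alike allow for that much. Held against this step: the sum, 44.8 kcal/mol, lies 0.6 kcal/mol from the barrier at B3LYP-D3(BJ)/def2-SVP, 45.4 kcal/mol: outside the allowance.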